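`CS(=O)(=O)[N:4]=[N+:8]=[N-:2].CC(=O)N(C)[CH:6]=[CH2:9]`

The bonds of this step change in a ring of five atoms, N4, N8 and N2 from the azide and C6 and C9 from the alkene, in the reaction `CS(=O)(=O)[N:4]=[N+:8]=[N-:2].CC(=O)N(C)[CH:6]=[CH2:9]>>CC(=O)N(C)[C@@H:6]1[N:2]=[N:8][N:4](S(C)(=O)=O)[CH2:9]1`.

As drawn, from left to right, this step is a 1,3-dipolar cycloaddition of an azide to an alkene.

What do the structures alone settle? N4 is the azide nitrogen that bears the methylsulfonyl group, N8 is the central nitrogen, and N2 is the terminal one. C6 bears the amide nitrogen, and C9 is the methylene end of the alkene. Two new bonds close the product ring, N4-C9 and N2-C6. C9-C6 drops to a single bond, and N4-N8 drops to a single bond as well. N2 and N8 stay doubly bonded in the drawn product.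

That leaves the questions the drawing leaves open. How high is the saddle point of this step? Does one saddle point have one barrier, or does the number depend on the kind of energy quoted? And where does the step end?

Height needs a convention, and what follows is electronic energy at ωB97M-V/def2-TZVP on geometries from B3LYP-D3(BJ)/def2-SVP in the gas phase, with each barrier counted from the separated molecules, wherever nothing else is named. On that footing, the step has a barrier of 23.1 kcal/mol in electronic energy above the separated molecules at ωB97M-V/def2-TZVP//B3LYP-D3(BJ)/def2-SVP in the gas phase.

Does the vibrational energy of the molecules change this number? Zero-point energy is the energy of vibration that a molecule keeps even in its lowest vibrational state. Once this term is included, the step carries a barrier of 24.2 kcal/mol in electronic energy with zero-point energy above the separated molecules at ωB97M-V/def2-TZVP//B3LYP-D3(BJ)/def2-SVP in the gas phase.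

What happens in the move to enthalpy? The calculation here has a barrier of 23.7 kcal/mol in enthalpy above the separated molecules at ωB97M-V/def2-TZVP//B3LYP-D3(BJ)/def2-SVP in the gas phase. Seen as a shift, the barrier, counted from the separated molecules, moves by 0.6 kcal/mol when enthalpy takes the place of electronic energy at B3LYP-D3(BJ)/def2-SVP in the gas phase: the two values count as about the same.

Free energy is the next kind to place. With every vibration treated as harmonic, the same saddle point carries a barrier of 37.2 kcal/mol in free energy (harmonic, 1 atm) above the separated molecules at ωB97M-V/def2-TZVP//B3LYP-D3(BJ)/def2-SVP in the gas phase. As a shift, the barrier, counted from the separated molecules, rises by 14.1 kcal/mol when free energy (harmonic, 1 atm) takes the place of electronic energy at B3LYP-D3(BJ)/def2-SVP in the gas phase.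

How much does the treatment of the low vibrational modes matter? Under the Grimme treatment, the computed value is a barrier of 38.1 kcal/mol in free energy (low modes after Grimme, 1 atm) above the separated molecules at ωB97M-V/def2-TZVP//B3LYP-D3(BJ)/def2-SVP in the gas phase.

One choice remains, the standard state. Taken at one molar, the harmonic treatment brings a barrier of 35.3 kcal/mol in free energy (harmonic, 1 M) above the separated molecules at ωB97M-V/def2-TZVP//B3LYP-D3(BJ)/def2-SVP in the gas phase. The Grimme treatment, at that same standard state, brings a barrier of 36.2 kcal/mol in free energy (low modes after Grimme, 1 M) above the separated molecules at ωB97M-V/def2-TZVP//B3LYP-D3(BJ)/def2-SVP in the gas phase.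

Where, finally, does the step lead?

The step ends with a -24.6 kcal/mol reaction energy in electronic energy between the minima at the two ends of the path at ωB97M-V/def2-TZVP//B3LYP-D3(BJ)/def2-SVP in the gas phase.

The path shows a -18.5 kcal/mol reaction energy in electronic energy between the minima at the two ends of the path at B3LYP-D3(BJ)/def2-SVP in the gas phase.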